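`CC[CH:2]=[O:9].[H]/N=[CH:7]/[NH2:3]`

On seeing the two structures, the forecaster pictured a double hydrogen transfer in which one molecule hands two hydrogens to the other. The forecaster reasoned that H7 would travel as a hydride-like unit and that H3 would travel as a proton. It reasoned that a cyclic arrangement of the reacting atoms would keep charged intermediates out of the path. The forecaster argued that the barrier should be high because two strong bonds would have to stretch at once while the carbonyl carbon rehybridised. It thought that the ethyl group would add something to the climb and that the amino group would take something away. For the geometry, the forecaster expected the new bond to carbon to stand between a stretched bond and a nonbonded contact, and it expected the new bond to oxygen to be the shorter of the two contacts. The forecaster assumed a reaction energy close to zero, and it concluded that the saddle point should be central.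

The structures as drawn fix the bookkeeping. The whole step is `CC[CH:2]=[O:9].[H]/N=[CH:7]/[NH2:3]>>CC[CH2:2][OH:9].N=[C:7]=[NH:3]`, and partner A is `[H]/N=[CH:7]/[NH2:3]`, which bears H7, N3, C7 and H3, and partner B is `CC[CH:2]=[O:9]`, which bears C2 and O9. C2-H7 forms and O9-H3 forms, while C7-H7 breaks and N3-H3 breaks. The six reacting atoms C7, H7, C2, O9, H3 and N3 close a ring at the transition state, and the products are `CCCO` and `N=C=N`.

The geometry of the saddle point comes next. For the carbon end of the acceptor, the calculation gives C2-H7 measuring 1.29 Å at the transition state, against C2-H7 measuring 1.11 Å at the product end of the path. On this length: the blind forecast of 1.42 Å for C2-H7 at the transition state is 0.13 Å longer than the calculated value and counts as a hit. At the oxygen end the calculation gives O9-H3 measuring 1.21 Å, against O9-H3 measuring 0.97 Å at the product end of the path. On this length: the blind forecast of 1.30 Å for O9-H3 at the transition state is 0.09 Å longer than the calculated value and counts as a hit. The two bonds being given up show, in the calculation, C7-H7 measuring 1.42 Å and N3-H3 measuring 1.25 Å.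

A word on definitions is needed here: by bond order is meant the Wiberg bond order in the IAO basis, by charge the IAO charge, at B3LYP-D3(BJ)/def2-SVP. According to the calculation, C2-H7 has made 58% of its change in bond order at the transition state, and O9-H3 has made 49% of its change in bond order. For the bonds of partner A, the calculation finds that C7-H7 has made 59% of its change in bond order and that N3-H3 has made 49% of its change in bond order. In the calculation on average the four forming and breaking bonds stand at 54% of their change in bond order. On the position of the saddle point: the blind forecast that the transition state would be central holds: the saddle point is central.

What remains is the height of the climb, and the convention comes with it: unless something else is named, an energy here is an electronic energy at ωB97M-V/def2-TZVP on geometries from B3LYP-D3(BJ)/def2-SVP in the gas phase, and a barrier is counted from the complex of the two partners. The calculation gives a reaction energy in electronic energy between the minima at the two ends of the path at ωB97M-V/def2-TZVP//B3LYP-D3(BJ)/def2-SVP in the gas phase that comes to 9.1 kcal/mol. At this level and between these minima, the step is more uphill than the forecaster assumed. For the climb itself the calculation gives a barrier of 47.7 kcal/mol in electronic energy above the complex of the two partners at M06-2X/def2-TZVP//B3LYP-D3(BJ)/def2-SVP in the gas phase. The reference value from the calculation is a barrier of 50.8 kcal/mol in electronic energy above the complex of the two partners at ωB97M-V/def2-TZVP//B3LYP-D3(BJ)/def2-SVP in the gas phase. On the barrier: the blind forecast of 37.0 kcal/mol for the barrier in electronic energy above the complex of the two partners at ωB97M-V/def2-TZVP//B3LYP-D3(BJ)/def2-SVP in the gas phase lies 13.8 kcal/mol under the calculated value.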